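Student: When a paper quotes a barrier for this cycloaddition, how high is it, and how does the number depend on the level that is named with it?

Tutor: Let us begin with the two molecules as drawn. The diene `F/[CH:3]=[CH:5]/[CH:4]=[CH2:1]` carries a fluorine atom on C3, one end of its four-carbon chain; the other end, C1, is a plain methylene end. Between them sit C5 and C4. The partner `N#C/[CH:8]=[CH:7]\C#N` has a cyano group on each carbon of its double bond, on C8 and on C7, both on the same side of that bond. In the product `N#C[C@H:8]1[CH2:1][CH:4]=[CH:5][C@@H:3](F)[C@H:7]1C#N` C1 is joined to C8 and C3 to C7, so a ring closes. Two bonds form: C1-C8 is a new bond, and C3-C7 is a new bond. Within the diene, C1-C4 drops to a single bond and C5-C3 drops to a single bond, while C4-C5 rises to a double bond. In the partner, C8-C7 drops to a single bond. At the saddle point the reacting atoms form a ring of six atoms, and the approach is endo.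

The saddle point and the minima on both sides of it were optimised at B3LYP-D3(BJ)/def2-SVP in the gas phase. The other levels are single points on those geometries. What is open, then, is this: how high is the barrier at the geometry's own level, what does each of the other levels give for it, and what do they give for the reaction energy? A word on convention comes before the energies: what follows is electronic energy at B3LYP-D3(BJ)/def2-SVP in the gas phase wherever nothing else is named, with each barrier counted from the separated molecules.

As for the height of this endo saddle point, the barrier in electronic energy above the separated molecules in the gas phase, always with the saddle point and the minima on both sides as optimised at B3LYP-D3(BJ)/def2-SVP, comes to 11.9 kcal/mol at B3LYP-D3(BJ)/def2-SVP, 11.2 kcal/mol at B3LYP-D3(BJ)/6-31G(d) and 17.8 kcal/mol at ωB97X-D/6-311+G(d,p).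

Now the other side of the step, the cyclohexene product. At the geometry's own level the calculation finds a reaction energy in electronic energy between the separate, relaxed molecules of the two sides at B3LYP-D3(BJ)/def2-SVP in the gas phase that comes to -43.1 kcal/mol. With the second basis set there is a reaction energy in electronic energy between the separate, relaxed molecules of the two sides at B3LYP-D3(BJ)/6-31G(d)//B3LYP-D3(BJ)/def2-SVP in the gas phase that comes to -43.4 kcal/mol. The third level yields a reaction energy in electronic energy between the separate, relaxed molecules of the two sides at ωB97X-D/6-311+G(d,p)//B3LYP-D3(BJ)/def2-SVP in the gas phase that comes to -47.3 kcal/mol.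

Last come the shifts in the barrier, in the same order of levels. Set against B3LYP-D3(BJ)/def2-SVP, B3LYP-D3(BJ)/6-31G(d)//B3LYP-D3(BJ)/def2-SVP moves the barrier, counted from the separated molecules, by 0.7 kcal/mol, which counts as about the same, both in electronic energy in the gas phase. Set against B3LYP-D3(BJ)/def2-SVP, ωB97X-D/6-311+G(d,p)//B3LYP-D3(BJ)/def2-SVP raises the barrier, counted from the separated molecules, by 5.9 kcal/mol, both in electronic energy in the gas phase.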